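Student: How much does the barrier of this fragmentation move when the same saddle point is taken to other levels of theory?

Let us begin with the bonds. In `C[C@@H:4]1C[N:5]1[CH2:8][CH3:3]` three bonds have to go: C3-H3 breaks at the methyl end of the ethyl group, C8-N5 breaks between that group and the ring nitrogen, and C4-H4 breaks at the ring carbon that also carries the methyl group. One new bond, H3-H4, forms between the two hydrogens that are set free. What is left of the ethyl group is `[CH2:3]=[CH2:8]`, where C3-C8 rises to a double bond. What is left of the three-membered ring is `C[C:4]1=[N:5]C1`, where N5-C4 rises to a double bond. The two hydrogens leave as `[H][H]`. Follow the reacting atoms round: H3, C3, C8, N5, C4, H4 and back to H3. At the saddle point these atoms form a ring of six.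

The saddle point and the minima on both sides of it were optimised at B3LYP-D3(BJ)/def2-SVP in the gas phase, and each other level is a single point on those geometries. Two questions are open. How high is the climb at each level? By how much does it move against the level that found the geometries?

A convention comes before any energy: unless something else is named, an energy here is an electronic energy at B3LYP-D3(BJ)/def2-SVP in the gas phase, and a barrier is counted from the minimum at the reactant end of the path.

For the climb at the three levels, the calculation gives the following: the barrier in electronic energy above the minimum at the reactant end of the path in the gas phase, always with the saddle point and the minima on both sides as optimised at B3LYP-D3(BJ)/def2-SVP, comes to 85.8 kcal/mol at B3LYP-D3(BJ)/def2-SVP, 87.5 kcal/mol at B3LYP/def2-SVP and 91.9 kcal/mol at ωB97M-V/def2-TZVP.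

The reaction energies come next. At the geometry's own level the calculation gives a reaction energy in electronic energy between the minima at the two ends of the path at B3LYP-D3(BJ)/def2-SVP in the gas phase that comes to 59.2 kcal/mol. Going on, it gives a reaction energy in electronic energy between the minima at the two ends of the path at B3LYP/def2-SVP//B3LYP-D3(BJ)/def2-SVP in the gas phase that comes to 57.2 kcal/mol. The third level gives a reaction energy in electronic energy between the minima at the two ends of the path at ωB97M-V/def2-TZVP//B3LYP-D3(BJ)/def2-SVP in the gas phase that comes to 57.1 kcal/mol.

Now the shifts of the barrier, in the same order of levels. According to the calculation, in electronic energy in the gas phase, the change from B3LYP-D3(BJ)/def2-SVP to B3LYP/def2-SVP//B3LYP-D3(BJ)/def2-SVP raises the barrier, counted from the minimum at the reactant end of the path, by 1.7 kcal/mol. For the remaining level, in electronic energy in the gas phase, the change from B3LYP-D3(BJ)/def2-SVP to ωB97M-V/def2-TZVP//B3LYP-D3(BJ)/def2-SVP raises the barrier, counted from the minimum at the reactant end of the path, by 6.0 kcal/mol.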